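Start with the drawing: `CC(=O)OC[C:5](=[O:9])[CH2:2][B:6]1OCCCO1>>CC(=O)OC[C:5]([O:9][B:6]1OCCCO1)=[CH2:2]`. On the left, B6 sits on the methylene carbon C2 and is bound to two ring oxygens. C2 stands next to the carbonyl carbon C5, which holds O9 and, on its other side, a methylene group bearing the ester group. On the right, O9 carries the boron ring and C2 is a methylene end on C5. B6-O9 forms, B6-C2 breaks, C2-C5 rises to a double bond and C5-O9 drops to a single bond. As drawn, from left to right, this step is a 1,3-shift of boron from carbon to oxygen in an alpha-boryl ketone.

What would one expect from these structures? The forecaster reasoned that the boron-oxygen contact would begin before the boron-carbon bond had gone. It reasoned that this should ease the shift. The forecaster thought that donation from the ring oxygens would weaken the pull of boron on the carbonyl oxygen and raise the barrier. The forecaster assumed that the ester group would take no part in the bonding. The forecaster expected the step to run downhill because a boron-oxygen bond should be stronger than a boron-carbon bond. It expected the loss of the carbonyl pi bond in favour of a weaker alkene pi bond to give back part of that gain.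

How high is the climb? Numbers need a convention first: unless something else is named, an energy here is an electronic energy at ωB97M-V/def2-TZVP on geometries from B3LYP-D3(BJ)/def2-SVP in the gas phase and a barrier is counted from the reactant at its lowest located minimum. The calculation gives a 30.6 kcal/mol barrier at ωB97M-V/def2-TZVP//B3LYP-D3(BJ)/def2-SVP in the gas phase, in electronic energy, above the reactant at its lowest located minimum. The blind forecast of 17.0 kcal/mol for the barrier in electronic energy above the reactant at its lowest located minimum at ωB97M-V/def2-TZVP//B3LYP-D3(BJ)/def2-SVP in the gas phase lies 13.6 kcal/mol under the calculated value.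

What becomes of that number as the kind of energy changes? Zero-point energy gives a 28.6 kcal/mol barrier at ωB97M-V/def2-TZVP//B3LYP-D3(BJ)/def2-SVP in the gas phase, in electronic energy with zero-point energy, above the reactant at its lowest located minimum. With enthalpy comes a 28.5 kcal/mol barrier at ωB97M-V/def2-TZVP//B3LYP-D3(BJ)/def2-SVP in the gas phase, in enthalpy, above the reactant at its lowest located minimum. The harmonic free energy stands at a 28.5 kcal/mol barrier at ωB97M-V/def2-TZVP//B3LYP-D3(BJ)/def2-SVP in the gas phase, in free energy (harmonic, 1 atm), above the reactant at its lowest located minimum. The treatment of the low modes then leads to a 28.7 kcal/mol barrier at ωB97M-V/def2-TZVP//B3LYP-D3(BJ)/def2-SVP in the gas phase, in free energy (low modes after Grimme, 1 atm), above the reactant at its lowest located minimum. The standard state of a free energy of dissolved species is the reference concentration at which each species is counted. On that footing the harmonic free energy is a 28.5 kcal/mol barrier at ωB97M-V/def2-TZVP//B3LYP-D3(BJ)/def2-SVP in the gas phase, in free energy (harmonic, 1 M), above the reactant at its lowest located minimum. The low-mode treatment on the same footing yields a 28.7 kcal/mol barrier at ωB97M-V/def2-TZVP//B3LYP-D3(BJ)/def2-SVP in the gas phase, in free energy (low modes after Grimme, 1 M), above the reactant at its lowest located minimum. The barrier, counted from the reactant at its lowest located minimum, falls by 1.9 kcal/mol when free energy (low modes after Grimme, 1 M) takes the place of electronic energy at B3LYP-D3(BJ)/def2-SVP in the gas phase.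

And when the structures stay fixed and the method changes? One set of structures, the saddle point and the minima on both sides as optimised at B3LYP-D3(BJ)/def2-SVP, gives a barrier in electronic energy above the reactant at its lowest located minimum in the gas phase of 34.0 kcal/mol at B3LYP-D3(BJ)/def2-SVP, 34.8 kcal/mol at B3LYP-D3(BJ)/6-31G(d), 30.5 kcal/mol at PBE0-D3(BJ)/def2-SVP, 32.8 kcal/mol at ωB97X-D/def2-SVP and 30.6 kcal/mol at ωB97M-V/def2-TZVP. Set against the level of the geometries, from B3LYP-D3(BJ)/def2-SVP to B3LYP-D3(BJ)/6-31G(d)//B3LYP-D3(BJ)/def2-SVP the barrier, counted from the reactant at its lowest located minimum, moves by 0.8 kcal/mol: the two values count as about the same; both barriers are in electronic energy in the gas phase. For the next functional, from B3LYP-D3(BJ)/def2-SVP to PBE0-D3(BJ)/def2-SVP//B3LYP-D3(BJ)/def2-SVP the barrier, counted from the reactant at its lowest located minimum, falls by 3.5 kcal/mol; both barriers are in electronic energy in the gas phase. In the last comparison, from B3LYP-D3(BJ)/def2-SVP to ωB97X-D/def2-SVP//B3LYP-D3(BJ)/def2-SVP the barrier, counted from the reactant at its lowest located minimum, falls by 1.2 kcal/mol; both barriers are in electronic energy in the gas phase.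

Where does the step lead? The step ends with a reaction energy of -9.6 kcal/mol at ωB97M-V/def2-TZVP//B3LYP-D3(BJ)/def2-SVP in the gas phase, in electronic energy, between the minima at the two ends of the path. It also shows a reaction energy of -9.8 kcal/mol at ωB97M-V/def2-TZVP//B3LYP-D3(BJ)/def2-SVP in the gas phase, in electronic energy, between the reactant and the product, each at its lowest located minimum. It further shows a reaction energy of -11.1 kcal/mol at B3LYP-D3(BJ)/def2-SVP in the gas phase, in electronic energy, between the minima at the two ends of the path. The blind forecast of -14.0 kcal/mol for the reaction energy in electronic energy between the reactant and the product, each at its lowest located minimum at ωB97M-V/def2-TZVP//B3LYP-D3(BJ)/def2-SVP in the gas phase lies 4.2 kcal/mol under the calculated value.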